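`c1csc([C:1]#[N+:3][O-:6])c1.CC(=O)[C:2]#[CH:8]`

Let us draw first the ring of five reacting atoms at the saddle point, C1, N3, O6, C2 and C8, and take it from the reaction as drawn, `c1csc([C:1]#[N+:3][O-:6])c1.CC(=O)[C:2]#[CH:8]>>CC(=O)[c:2]1[o:6][n:3][c:1](-c2cccs2)[cH:8]1`. As drawn, from left to right, this step is a 1,3-dipolar cycloaddition of a nitrile oxide to an alkyne. On the left stands a thiophene ring carrying C1, which is triple-bonded to N3, and N3 in turn carries O6, with a positive formal charge on N3 and a negative one on O6. The partner has C2 and C8 joined by a triple bond: C2 carries the acetyl group and C8 carries a hydrogen. On the right, C1-C8 is a new bond and O6-C2 is a new bond, so two bonds form and a five-membered ring closes. In that product the acetyl group stands on C2, next to O6, and the thiophene ring stands on C1, next to N3.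

We work from one set of structures: the saddle point and the minima on both sides are optimised at B3LYP-D3(BJ)/def2-SVP. How high does the saddle point stand above the separated molecules? What energy separates the two sides? And how far do those two numbers differ when we keep the structures and change the level? The level is B3LYP-D3(BJ)/def2-SVP in the gas phase, the energies are given in electronic energy and a barrier is counted from the separated molecules, unless something else is named. Starting with that level, the calculation gives a 7.1 kcal/mol barrier in electronic energy above the separated molecules at B3LYP-D3(BJ)/def2-SVP in the gas phase. Across the whole step we find a reaction energy that comes to -84.6 kcal/mol in electronic energy between the separate, relaxed molecules of the two sides at B3LYP-D3(BJ)/def2-SVP in the gas phase.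

The next level to write down is B3LYP/def2-SVP, as a single point on those structures. On the board goes a 13.0 kcal/mol barrier in electronic energy above the separated molecules at B3LYP/def2-SVP//B3LYP-D3(BJ)/def2-SVP in the gas phase. In electronic energy in the gas phase, the change from B3LYP-D3(BJ)/def2-SVP to B3LYP/def2-SVP//B3LYP-D3(BJ)/def2-SVP raises the barrier, counted from the separated molecules, by 5.9 kcal/mol. For the two sides of the step, we note a reaction energy that comes to -78.9 kcal/mol in electronic energy between the separate, relaxed molecules of the two sides at B3LYP/def2-SVP//B3LYP-D3(BJ)/def2-SVP in the gas phase.

Now we turn to the other basis set: what does B3LYP-D3(BJ)/def2-TZVP make of this saddle point? On those geometries we find a 9.3 kcal/mol barrier in electronic energy above the separated molecules at B3LYP-D3(BJ)/def2-TZVP//B3LYP-D3(BJ)/def2-SVP in the gas phase. In electronic energy in the gas phase, the change from B3LYP-D3(BJ)/def2-SVP to B3LYP-D3(BJ)/def2-TZVP//B3LYP-D3(BJ)/def2-SVP raises the barrier, counted from the separated molecules, by 2.2 kcal/mol. Beside it we write a reaction energy that comes to -78.7 kcal/mol in electronic energy between the separate, relaxed molecules of the two sides at B3LYP-D3(BJ)/def2-TZVP//B3LYP-D3(BJ)/def2-SVP in the gas phase.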